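The question is which bonds change in `C=[C:5]1[O:9][CH2:7][C@@H:6]1C>>C=[C:5]=[CH:6]C.[O:9]=[CH2:7]`, and what its barrier comes to in two kinds of calculation. In the reactant `C=[C:5]1[O:9][CH2:7][C@@H:6]1C`, C5 carries an exocyclic methylene group, C6 carries a methyl group and one hydrogen, and C7 is a ring methylene between C6 and O9. Sorted by what happens to the bonds, this step stands with steps that start from one molecule, from two public data sets, recomputed alike, in which likewise a carbon-carbon bond breaks, a carbon-oxygen bond breaks, a carbon-carbon single bond becomes a double bond and a carbon-oxygen single bond becomes a double bond. In the steps of one class the same bonds change and the same ones share an atom; the members have at most 9 non-hydrogen atoms. The reactant is an oxetane, a four-membered ring in which O9 is bonded to C5 and C7, and C6 is bonded to C5 and C7. C6 is its one stereocentre. C5 bears the carbon-carbon double bond to the methylene group and a single bond to O9. The ring opens at two opposite bonds: C6-C7 breaks and C5-O9 breaks. C6-C5 rises to a double bond, and C7-O9 rises to a double bond. At the saddle point the reacting atoms form a ring of four atoms. What is new is a pair of cumulated double bonds at C5, which now bears two double bonds in the allene `C=C=CC`, while C7 and O9 are the carbonyl group of formaldehyde, `C=O`. Barriers from the minimum at the reactant end of the path, in electronic energy, in the gas phase, on geometries optimised at B3LYP-D3(BJ)/def2-SVP. Between B3LYP-D3(BJ)/def2-SVP and ωB97M-V/def2-TZVP this step's barrier moves by +2.6 kcal/mol: from 79.1 kcal/mol to 81.7 kcal/mol. In its class, 99 steps computed alike, the same change comes to +3.8 kcal/mol in the median and to between +1.7 kcal/mol and +5.4 kcal/mol in eight of ten: this step lies inside that span. For a next step computed alike expect the barrier at ωB97M-V/def2-TZVP within 2.1 kcal/mol of its barrier at B3LYP-D3(BJ)/def2-SVP plus the class's median: of the steps counted, eight of ten or more bear that out. This step's own barriers, 79.1 kcal/mol at B3LYP-D3(BJ)/def2-SVP and 81.7 kcal/mol at ωB97M-V/def2-TZVP, differ by 2.6 kcal/mol; the class's median added gives a sum of 82.9 kcal/mol, 1.2 kcal/mol away: within the allowance. The 99 steps counted include this step.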